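Start at the reactant end of the path, with every bond still as drawn on the left of the scheme: `COC(=O)[C:3](C#N)=[N+:7]=[N-:2].C1COC([C:5]#[N:1])O1>>COC(=O)[C@:3]1(C#N)[N:7]=[N:2][N:1]=[C:5]1C1OCCO1`. Two small molecules stand on the left. In the diazo compound, C3 carries an ester group, a cyano group and the chain of N7 and N2, with a positive formal charge on N7 and a negative one on N2. In the other molecule, the cyano carbon C5 is triple-bonded to N1 and sits on the ring carbon between the two oxygens of a five-membered ring.

The step drawn here, read from left to right, is a 1,3-dipolar cycloaddition of a diazo compound to a cyano group.

A synthetic chemist reads the right-hand side as a bond count. Two bonds form: C3-C5 and N2-N1. They close a new five-membered ring of C3, N7, N2, N1 and C5. C3-N7 drops to a single bond. C5-N1 goes from triple to double in the drawing. The formal charges are gone on the right. There are two cyano groups in the flask's worth of atoms drawn here, and the one on C3 stays as it is, beside the ester group; only the one on the second molecule joins the ring. C3 ends up with four different groups on it: the ester group, the cyano group, N7 and C5.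

What follows is electronic energy at B3LYP-D3(BJ)/def2-SVP in the gas phase, with each barrier counted from the complex of the two partners, wherever nothing else is named. Bond orders are Wiberg bond orders in the IAO basis.

The atoms to watch are C3 and C5 on one side of the new ring, N2 and N1 on the other. Once 23% of the stretch of the path in which the bonds change lies behind, the electronic energy at B3LYP-D3(BJ)/def2-SVP in the gas phase has come to 24.6 kcal/mol above the complex of the two partners; C3-C5 measures 2.25 Å (bond order 0.17), N2-N1 measures 2.30 Å (0.13).

Where does the transition state lie? The transition state lies at 46% of the stretch of the path in which the bonds change. There the reacting atoms form a ring of five atoms, and the ester group is s-cis, its carbonyl oxygen on the same side of its bond to C3 as the double bond C3-N7.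

How high does that point stand? The step has to clear a barrier that comes to 30.8 kcal/mol in electronic energy above the complex of the two partners at B3LYP-D3(BJ)/def2-SVP in the gas phase. Beside it stands a barrier that comes to 33.1 kcal/mol in electronic energy above the complex of the two partners at ωB97M-V/def2-TZVP//B3LYP-D3(BJ)/def2-SVP in the gas phase.

How much of the bond change is done at that point? At the transition state the two forming bonds stand, on average, at 42% of their change in bond order; under 40% counts as early and over 60% as late, so it is central; the per cent of the stretch measures something else, the place on the way. The path runs in one stage.

Back to the pairs C3 and C5, N2 and N1. Once 50% of the stretch of the path in which the bonds change lies behind, the electronic energy at B3LYP-D3(BJ)/def2-SVP in the gas phase has come to 30.6 kcal/mol above the complex of the two partners; C3-C5 measures 1.90 Å (bond order 0.52), N2-N1 measures 2.10 Å (0.41).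

At 50% of that stretch the path is not yet at its end: the energy there lies 19.1 kcal/mol above the minimum at the product end of the path. The step as a whole carries an 11.5 kcal/mol reaction energy in electronic energy between the minima at the two ends of the path at B3LYP-D3(BJ)/def2-SVP in the gas phase.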